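I begin with the drawing: `FC(F)(F)S(=O)(=O)Oc1ccc(C(c2[nH]c(c(Cl)c2-n2c(C(=O)c3c(cccc3)O)cc(c2Cl)Cl)Cl)=O)c([c:8]1)OC[CH:9]=[CH2:1]>>c1cc(C(c2cc(c(Cl)n2-c2c(C(c3ccc(OS(=O)(C(F)(F)F)=O)[c:8]4[CH2:1][CH:9]COc43)=O)[nH]c(c2Cl)Cl)Cl)=O)c(O)cc1`. C8 is the ring carbon that carries the radical. One ring neighbour of C8 bears the ether oxygen, and the other bears the trifluoromethanesulfonate oxygen. The ether oxygen is joined to a methylene group, the methylene to C9, and C9 to the terminal C1 by a double bond. I need one new bond, C1-C8. C1-C9 becomes single, and the radical sits on C9 in the product. The reaction is a six-membered ring closure by an aryl radical onto an allyl group.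

What should I make of that? The forecaster reasoned that an aryl radical is very reactive. It expected a strong carbon-carbon sigma bond to replace a weak pi bond, which should give an early transition state with a long forming C1-C8 bond. The forecaster argued that the tether would add cost to the barrier, since the link of oxygen, methylene and C9 would have to bend to bring C1 up to C8.

Now the geometry. The reactant has C1-C9 measuring 1.33 Å at the start of the path. At the saddle point I find C1-C9 of length 1.34 Å at the saddle and a C1-C8 distance of 2.39 Å at the transition state. On the forming bond, the guess of 2.30 Å for C1-C8 turned out 0.09 Å too short.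

Next, I want the height. Values are gas-phase electronic energy, counted from the minimum at the start of the path. Both energies and geometries are those of a neural network potential named OrbMol v2. I commit to the result: this step has a 1.4 kcal/mol barrier. The blind guess of 8.0 kcal/mol for the barrier ended up 6.6 kcal/mol too high. A single initial conformer stands behind the barrier.

Last, the product. Its structure has C1-C8 measuring 1.51 Å at the product end and a C1-C9 distance of 1.48 Å at the path's product end. I close the step with a -46.2 kcal/mol reaction energy from one end of the path to the other. The potential mimics ωB97M-V with def2-TZVPD.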